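How high is the barrier for `c1cccc(C2CC[C@@H](CC=2)C[N:7]2CCN(c3ccccn3)CC2)c1.C[CH2:9][Br:8]>>C1[N+:7](C[C@@H]2CC=C(c3ccccc3)CC2)(CCN(c2ncccc2)C1)[CH2:9]C.[Br-:8]`, and how long are the two changing bonds at its transition state?

The forecaster pictured N7 attacking C9 from the back and expelling bromide. In kind, the step is a displacement of halide from an alkyl halide by a tertiary amine.

Look at the drawing with me. The substrate holds a six-membered ring with two nitrogens, and also a six-membered carbon ring with one double bond, which bears a phenyl group. N7 is the ring nitrogen that carries the methylene arm. The other ring nitrogen carries the pyridine ring. C9 is the methylene carbon of the bromoethane, bonded to Br8 and to a methyl group. N7-C9 forms and C9-Br8 breaks, and the product side shows a cation with a positive N7 beside a bromide anion.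

Now the forecaster's reasoning, one item at a time. The forecaster reasoned that two neutral molecules would give a pair of opposite charges, and that only the attraction within that pair would support them. It thought the two ring carbons and the branched arm on N7 would hamper the attack. The forecaster expected the methyl group beside C9 to hamper the approach from the back a little further. The forecaster reasoned that joining two molecules into one should cost translational and rotational entropy on top of the electronic barrier.

On the lengths, the forecaster reasoned that bromide must leave far enough to carry a negative charge, so C9-Br8 should be stretched well beyond its normal length. The forecaster expected N7-C9 to be fairly short at the saddle point, yet clearly longer than a finished bond. It thought the groups around N7 would keep that bond from getting shorter.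

Now for the calculation. Energies and structures are those of a neural network potential named OrbMol v2. Keep in mind the setting: gas-phase free energy (1 atm, 298 K, low modes after Grimme), with barriers measured from the separate molecules, if nothing else is said.

How high does the step stand, then? For this step the computation yields a barrier of 38.7 kcal/mol. The blind guess of 36.0 kcal/mol for the barrier came out 2.7 kcal/mol too low. The path began from a single initial conformer.

Let us look at the transition state itself. One word on terms: bond orders (Wiberg) and charges come from GFN2-xTB. The saddle point carries N7-C9 with a bond order of 0.35 in the transition state and C9-Br8 with a bond order of 0.53. What of the two molecules? The substrate has given up charge at the saddle point, and the bromoethane has taken up charge at the saddle point.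

Now the lengths, taking the breaking bond on its own. In the reactants the calculation returns a C9-Br8 distance of 1.96 Å at the reactant end of the path. Next comes C9-Br8 measuring 2.53 Å at the saddle point. The guess of 2.55 Å for C9-Br8 came out 0.02 Å too long.

The forming bond remains. In the product we find N7-C9 of length 1.52 Å at the path's end. Against that stands N7-C9 measuring 1.99 Å at the transition state. The guess of 2.02 Å for N7-C9 proved 0.03 Å too long. The potential approximates ωB97M-V in def2-TZVPD.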